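In `O=[C:5]1[CH2:7][C@@:2](c2ccoc2)(C(F)(F)F)[O:6]1`, C2 is the substituted corner of the ring: besides its ring bonds to O6 and C7 it carries a trifluoromethyl group and a furan ring, which is attached through a carbon one atom removed from the furan oxygen. C7, next to it, is a methylene group, joined to C2 on one side and to C5 on the other. C5 is the carbonyl carbon of the lactone; it bears the exocyclic oxygen and closes the ring through O6. The drawn molecule holds a four-membered ring. Going round it, the bonds are C2-O6, O6-C5, C7-C5 and C7-C2.

The step as drawn is `O=[C:5]1[CH2:7][C@@:2](c2ccoc2)(C(F)(F)F)[O:6]1>>O=[C:5]=[CH2:7].FC(F)(F)[C:2](c1ccoc1)=[O:6]`. As drawn, from left to right, this step is a [2+2] cycloreversion of a beta-lactone to a ketene and a carbonyl compound.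

Reading the two sides against each other, C7-C2 breaks and O6-C5 breaks, and these two bonds share no atom. C7-C5 rises to a double bond, and C2-O6 rises to a double bond. The fragment made of C5, C7 and the exocyclic oxygen leaves as the ketene, with C7 as its methylene end. The fragment made of C2 and O6 keeps the trifluoromethyl group and the furan ring and leaves as the carbonyl compound. No bond of the furan ring or of the trifluoromethyl group stands among those that change.

Two quantities follow the ring bonds along the path: length and bond order. Bond orders are Wiberg bond orders in the IAO basis and charges are IAO charges.

The drawn structures leave several matters open. Where on the path does the transition state lie? What do the two breaking bonds look like there? Do they change together or one after the other? And how high is the barrier?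

For the energies that follow, unless something else is named, an energy here is an electronic energy at B3LYP-D3(BJ)/def2-SVP in the gas phase, and a barrier is counted from the minimum at the reactant end of the path. The two ring bonds to watch are C7-C2 and O6-C5. 3% into the stretch of the path in which the bonds change, the electronic energy at B3LYP-D3(BJ)/def2-SVP in the gas phase stands at 17.3 kcal/mol above the minimum at the reactant end of the path; C7-C2 is 1.61 Å long (bond order 0.92), O6-C5 is 1.41 Å long (0.95).

The next place to look at is the top of the climb. In the calculation, the transition state lies at 62% of the stretch of the path in which the bonds change. Judged by how far the bond changes have come, the transition state is central. The two ring bonds can be read again at this saddle point. 62% into the stretch of the path in which the bonds change, the electronic energy at B3LYP-D3(BJ)/def2-SVP in the gas phase stands at 50.8 kcal/mol above the minimum at the reactant end of the path; C7-C2 is 2.36 Å long (bond order 0.30), O6-C5 is 1.69 Å long (0.52).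

The height of the saddle point gives the step its barrier. The path has a barrier of 50.8 kcal/mol in electronic energy above the minimum at the reactant end of the path at B3LYP-D3(BJ)/def2-SVP in the gas phase. Right beside it stands a barrier of 58.0 kcal/mol in electronic energy above the minimum at the reactant end of the path at ωB97M-V/def2-TZVP//B3LYP-D3(BJ)/def2-SVP in the gas phase.

The question of sequence is answered by the progress of each breaking bond along the stretch. C7-C2 is half changed at 49% of the stretch of the path in which the bonds change, and O6-C5 is half changed at 63% of that stretch. As for the profile as a whole, the path runs in one stage.

What remains to look at is the product side of the saddle point, where the atoms of the two fragments are to be read once more. 99% into the stretch of the path in which the bonds change, the electronic energy at B3LYP-D3(BJ)/def2-SVP in the gas phase stands at 36.1 kcal/mol above the minimum at the reactant end of the path; C7-C2 is 2.66 Å long (bond order 0.04), O6-C5 is 2.22 Å long (0.07). The point at 99% of that stretch is not the path's end: its energy stands 12.4 kcal/mol above the minimum at the product end of the path. The step has a reaction energy of 23.7 kcal/mol in electronic energy between the minima at the two ends of the path at B3LYP-D3(BJ)/def2-SVP in the gas phase.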